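Read off the structures as drawn, the step `CN(C)[C:8](=[CH2:2])[CH2:4][Se@:9](C)=[O:3]>>CN(C)[C:8]([CH2:2][O:3][Se:9]C)=[CH2:4]` bears a dimethylamino group on C8, the middle carbon of the three-carbon unit C2, C8, C4, and a methyl group on Se9. The reactant is `C=C(C[Se@](C)=O)N(C)C` and the product is `C=C(CO[Se]C)N(C)C`. The step drawn here, read from left to right, is a [2,3]-sigmatropic rearrangement of an allylic sulfoxide or selenoxide (the Mislow-Evans type).

In the reactant, C8 carries three groups: the dimethylamino nitrogen, the methylene end C2, joined to it by a double bond as drawn, and the methylene carbon C4, joined to it by a single bond. C2 bears two hydrogens beside its bond to C8. C4 bears two hydrogens and is the carbon attached to selenium. Se9 carries three groups in the drawing: C4, its methyl group and O3, with O3 written as a double bond to selenium and with no formal charges on any atom. O3 is terminal. The selenium is drawn as a stereocentre, and the product carries no such mark. Neither molecule as drawn contains a ring. The product keeps the dimethylamino group on C8 and the methyl group on Se9, so both groups stay on the atoms that held them.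

What changes lies along the chain O3, Se9, C4, C8, C2. One bond forms and one breaks: C2-O3 forms, and C4-Se9 breaks. Cutting C4-Se9 separates a two-atom unit, Se9 and O3, from a three-atom unit, C4, C8 and C2, and the new bond C2-O3 joins these units again through O3 and C2. Three further bonds change as drawn: C8-C4 rises to a double bond, C2-C8 drops to a single bond, and Se9-O3 drops to a single bond. C4 thus ends as the methylene end of a double bond, and C2 ends as a methylene carbon between C8 and O3. Se9 ends with two groups, O3 and its methyl group, and O3 now links C2 to Se9. The drawings fix connectivity alone; how far each of these bonds has changed at any point between the two ends is a matter for the calculation. At the saddle point the reacting atoms C2, C8, C4, Se9 and O3 form a ring of five atoms.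

Energies are electronic, at B3LYP-D3(BJ)/def2-SVP in the gas phase, counted from the minimum at the reactant end of the path; how far a bond has come means the share made of its change in Wiberg bond order between the path's two ends. 10.7 kcal/mol up to the saddle point, -21.3 kcal/mol from end to end of the path. The saddle point in numbers: C2-O3 2.09 Å (bond order 0.34) and C4-Se9 2.58 Å (bond order 0.36). On the mean the two forming and breaking bonds have come 44% of their way at the saddle point; the 96 steps of its class computed alike show a median of 45%, eight of ten between 39% and 49%: this step lies inside that span. These steps split at their median reaction energy, -10.2 kcal/mol: the more downhill half has its saddle points at a median of 43%, the other half at 47%: in this class the bonds have come less far at the saddle points of the more downhill steps; this step is of the more downhill half. Three classes, computed alike and ordered by their median reaction energies, each with that median and, behind it, the median of how far the bonds have come at its saddle points: a 1,3-dipolar cycloaddition of a nitrile oxide to an alkyne, 129 steps: -76.2 kcal/mol, 18%; this step's class, 96 steps: -10.2 kcal/mol, 45%; a retro-hetero-Diels-Alder loss of sulfur dioxide from a sultine to a diene, 85 steps: +7.3 kcal/mol, 55%. On a next step of this step's class allow for 6 points to either side of the class's median: eight of ten or more of its steps lie within that; less far the more downhill that next step is. This step's barrier is better taken from ωB97M-V/def2-TZVP, which on the same geometries gives 19.3 kcal/mol. At ωB97M-V/def2-TZVP the median reaction energy for this step's class would be about -1 kcal/mol in place of -10.2 kcal/mol.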